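Take the reaction as drawn, `O=[C:9]=[C:4](Cl)Cl.[CH:5]#[CH:1]>>O=[C:9]1[C:4](Cl)(Cl)[CH:1]=[CH:5]1`, and read off what sits on the reacting atoms. As drawn, from left to right, this step is a [2+2] cycloaddition of a ketene with an alkyne to a cyclobutenone. What does the ketene carry? Its C4 bears two chlorine atoms and no hydrogen, and a double bond joins it to C9. C9 bears one oxygen, also by a double bond, so C9 stands between two double bonds and carries no further group. And the alkyne? A triple bond joins C1 and C5, and each of these carbons bears one hydrogen and nothing else. The two ends of the alkyne are alike as drawn, and the labels are what tell them apart for you.

Which bonds have to change? Two bonds form: C4-C1 and C9-C5. Look at how they pair the atoms: the chlorine-bearing carbon C4 is joined to C1, and the oxygen-bearing carbon C9 is joined to C5. Two bonds already present change their order as well. C4-C9 drops to a single bond, and C5-C1 drops to a double bond. Does anything leave? Every atom on the left appears again on the right, and both chlorine atoms remain on the same carbon.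

What is new in the product? You now have a ring of four carbon atoms, closed by the two new bonds. C9 is a ring carbonyl carbon, C4 is a ring carbon holding its two chlorine atoms, and C1 and C5 each bear one hydrogen on the ring double bond.

Geometries from B3LYP-D3(BJ)/def2-SVP; on them electronic energies in the gas phase, barriers from the separated molecules. The barrier of this step: 21.9 kcal/mol at M06-2X/def2-TZVP; 22.3 kcal/mol at ωB97M-V/def2-TZVP; the move, +0.4 kcal/mol. Of its class 33 steps are computed alike: for them that move has a median of -0.8 kcal/mol, and eight of ten lie between -1.4 kcal/mol and +0.3 kcal/mol: this step lies over the upper end of that span. A next step of this class computed alike: its barrier at M06-2X/def2-TZVP plus the class's median, give or take 1.1 kcal/mol, is what to expect at ωB97M-V/def2-TZVP: it held in eight of ten or more of these steps. For this step the sum did not come within the allowance: 21.1 kcal/mol, 1.2 kcal/mol from its barrier at ωB97M-V/def2-TZVP; with nothing added the two barriers lie 0.4 kcal/mol apart; this step is itself among the 33 steps counted.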